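I start with what is drawn. The diene is `CO/[CH:7]=[CH:3]/[CH:2]=[CH2:9]`. A methoxy group sits on C7, at one end of the four-carbon chain. The other end, C9, is a plain methylene carbon. In between stand C3 and C2, each with one hydrogen. The partner is `C[N:4]=[O:8]`: a nitrogen-oxygen double bond, a methyl group on N4, nothing on O8.

Now the product, `CO[C@H:7]1[CH:3]=[CH:2][CH2:9][N:4](C)[O:8]1`. I go round it. C7 is joined to O8, and C9 is joined to N4. So a ring closes, and as drawn it has six members. C7 now carries two oxygen atoms, the methoxy oxygen and O8.

I list the changes. C9-N4 forms. C7-O8 forms. C2-C3 rises to a double bond. C9-C2 drops to a single bond. C3-C7 drops to a single bond. N4-O8 drops to a single bond. All of this happens in the same step.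

At the saddle point the reacting atoms form a ring of six atoms, and the approach is exo. The geometries of the saddle point and of the minima were optimised at B3LYP-D3(BJ)/def2-SVP. Every other level is a single point on those structures.

How high is the barrier at the geometry's own level? What do the other levels give for it? I need a convention before any energy: barriers are counted from the separated molecules; unless something else is named they are given in electronic energy, in the gas phase, at B3LYP-D3(BJ)/def2-SVP.

I take the geometry's own level to begin with. The optimised structures yield a barrier of 9.9 kcal/mol in electronic energy above the separated molecules at B3LYP-D3(BJ)/def2-SVP in the gas phase. For the whole step the computed result is a reaction energy of -36.3 kcal/mol in electronic energy between the separate, relaxed molecules of the two sides at B3LYP-D3(BJ)/def2-SVP in the gas phase.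

Next level, a new functional name with a double-zeta basis name. Here the calculation finds a barrier of 15.9 kcal/mol in electronic energy above the separated molecules at M06-2X/6-31G(d)//B3LYP-D3(BJ)/def2-SVP in the gas phase. As for the shift, set against B3LYP-D3(BJ)/def2-SVP, M06-2X/6-31G(d)//B3LYP-D3(BJ)/def2-SVP raises the barrier, counted from the separated molecules, by 6.1 kcal/mol, both in electronic energy in the gas phase. Beside it stands a reaction energy of -42.8 kcal/mol in electronic energy between the separate, relaxed molecules of the two sides at M06-2X/6-31G(d)//B3LYP-D3(BJ)/def2-SVP in the gas phase.

Then the same functional name with the triple-zeta basis name. The single points come out with a barrier of 19.4 kcal/mol in electronic energy above the separated molecules at M06-2X/def2-TZVP//B3LYP-D3(BJ)/def2-SVP in the gas phase. The step as a whole has a reaction energy of -37.6 kcal/mol in electronic energy between the separate, relaxed molecules of the two sides at M06-2X/def2-TZVP//B3LYP-D3(BJ)/def2-SVP in the gas phase. As for the shift of this level, set against B3LYP-D3(BJ)/def2-SVP, M06-2X/def2-TZVP//B3LYP-D3(BJ)/def2-SVP raises the barrier, counted from the separated molecules, by 9.5 kcal/mol, both in electronic energy in the gas phase.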